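`Fc1c(F)c(F)c([CH2:4][C:8][Cl:9])c(F)c1F`

We begin with the two bonds that have to change: H4-C4 has to break and H4-C8 has to form, and the board carries the step as `Fc1c(F)c(F)c([CH2:4][C:8][Cl:9])c(F)c1F>>Fc1c(F)c(F)c(/[CH:4]=[CH:8]\[Cl:9])c(F)c1F`. Let us read the left side slowly. C4 is joined to the ring and to C8, and it carries two hydrogens, H4 among them. C8 is joined to C4 and to Cl9, carries no hydrogen, and has only those two bonds drawn. Now the right side. C4 still stands on the ring but carries one hydrogen, C8 carries the former H4 beside Cl9, and C4-C8 rises to a double bond. The six-membered ring has five fluorines on it and is drawn alike on both sides, so we can leave it on the board and keep our eyes on the chain of two carbons. Counting hydrogens, we find two on C4 and none on C8 at the left, one on each at the right, so H4 is the atom that travels from C4 to C8.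

The step drawn here, read from left to right, is a 1,2-shift of hydrogen in a singlet carbene.

What we want from the calculation is a walk along the path with H4 in view, and we need two agreements on the board to take that walk. Barriers are counted from the minimum at the reactant end of the path; unless something else is named they are given in electronic energy, in the gas phase, at B3LYP-D3(BJ)/def2-SVP. As for the bonds, the bond orders are of Wiberg's kind, in the IAO basis and the charges are IAO charges.

We keep H4 and its two carbons in view and read their two bonds side by side. Where do H4-C8 and H4-C4 stand close to the top of the climb? 49% into the stretch of the path in which the bonds change, the electronic energy at B3LYP-D3(BJ)/def2-SVP in the gas phase stands at 12.6 kcal/mol above the minimum at the reactant end of the path; H4-C8 is 1.37 Å long (bond order 0.38), H4-C4 is 1.28 Å long (0.51).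

Where does the transition state lie? The transition state comes at 53% of the stretch of the path in which the bonds change. How far have the bond changes come there? Judged by how far the bond changes have come at the transition state, 46% on average (under 40% early, over 60% late), the transition state is central; the per cent of the stretch says where it lies on the way, which is another measure. Along the path the bonds change in one stage.

How high is the barrier? In the calculation the climb comes out as a 12.7 kcal/mol barrier in electronic energy above the minimum at the reactant end of the path at B3LYP-D3(BJ)/def2-SVP in the gas phase, beside a 13.0 kcal/mol barrier in electronic energy above the minimum at the reactant end of the path at ωB97M-V/def2-TZVP//B3LYP-D3(BJ)/def2-SVP in the gas phase.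

Let us look again at H4-C8 and H4-C4, now on the other side of the top. 95% into the stretch of the path in which the bonds change, the electronic energy at B3LYP-D3(BJ)/def2-SVP in the gas phase stands at 14.7 kcal/mol below the minimum at the reactant end of the path; H4-C8 is 1.14 Å long (bond order 0.87), H4-C4 is 1.72 Å long (0.06).

The point at 95% of that stretch is not the path's end: its energy stands 46.2 kcal/mol above the minimum at the product end of the path. The calculation gives a reaction energy in electronic energy between the minima at the two ends of the path at B3LYP-D3(BJ)/def2-SVP in the gas phase that comes to -60.9 kcal/mol.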